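How high is the barrier in this amide? I look at the drawing first.

`O[C@@H]1C[CH2:5][N:3]([CH2:1]1)[C:7]([c:4]1[c:6](Cc2c3cc(F)ccc3ccc2)sc2NCNCc21)=[O:2]`

The moving part is C7-N3. C7 is the carbonyl carbon, with O2 on it, and N3 is the nitrogen of a saturated ring. The step is a rotation about the bond from carbon to nitrogen in a tertiary amide. C1 and C5 are the ring carbons on N3, and a hydroxyl group sits on the ring carbon bonded to C1. C7 also holds C4 of a thiophene. C4 lies between a fused ring with amine nitrogens and C6, which carries a fluoronaphthylmethyl arm. The source of both geometries and energies is a neural network potential, OrbMol v2. A forecast came first.

The forecaster saw a carbonyl joined to a ring nitrogen and judged that C7-N3 held strong partial double-bond character, with the saturated ring keeping N3 flat and a good donor. The thiophene, hemmed in by the fused ring on one side and the naphthylmethyl arm on the other, was expected to sit twisted out of the amide plane, where it competed little with N3 for the carbonyl and kept the barrier up. Against that, the forecaster weighed the strain of C1 or C5 pressing on the thiophene, which rotation partly relieved, and the electron-rich ring, pushed by its amine nitrogen, which eased the carbonyl's demand. With nothing surrounding the molecule to steady the polar amide, the barrier was placed a little under what a surrounded amide needed. The start and end forms differed only through the remote hydroxyl, and so they were taken as about equal in energy. At the saddle point, the forecaster pictured N3 going pyramidal, its lone pair leaving the carbonyl, and C7-N3 stretching.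

Now the calculation. Gas-phase electronic energy is meant, counted from the starting minimum, except where stated. The rotation costs a barrier of 17.4 kcal/mol in electronic energy. The path was traced from one starting conformer. The guess for the barrier in electronic energy, 16.0 kcal/mol, came out 1.4 kcal/mol too low. The same crossing carries 17.2 kcal/mol as the free energy of activation at 298 K (low modes after Grimme). The potential aims to copy ωB97M-V/def2-TZVPD. I turn to the end points. End minus start is 0.3 kcal/mol in electronic energy, too little to call one the lower. In free energy at 298 K, the end minus the start is -0.4 kcal/mol.

Then the geometry. At the outset C7-N3 is 1.36 Å, at the top 1.44 Å, at the finish 1.36 Å. The guess for the axis at the transition state, 1.45 Å, came out 0.01 Å too long. The sum of the three bond angles at N3 is 360° at the outset, about 325° at the top and 357° at the finish. At the top C7-O2 is 1.21 Å; it is 1.22 Å at the outset and 1.22 Å at the finish. I follow the ring carbons around N3. C1 and C5 trade places: C1 is on the side of O2 at the outset, C5 at the finish. The dihedral angle O2-C7-N3-C5 passes from about -175° at the outset to 53° at the top and to about 5° at the finish. At the outset the torsion angle O2-C7-N3-C1 is about 5°, at the top -62°, at the finish about 165°. At the top C1 and C5 straddle the carbonyl plane and lean toward O2. C7-C4 turns as well on the way. At the outset the tilt about C7-C4, counted from flat, is about 65°, at the top about 20°, at the finish about 60°. At the outset C7-C4 is 1.50 Å, at the top 1.48 Å, at the finish 1.49 Å. Just one of the two paths over the top was followed.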